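`C1COC(/[CH:9]=[S+:5]/[O-:1])O1.CC(C)(C)[C:6]#[CH:3]`

The ring of reacting atoms at the saddle point has five members, C9, S5 and O1 from one partner and C6 and C3 from the other, in the reaction `C1COC(/[CH:9]=[S+:5]/[O-:1])O1.CC(C)(C)[C:6]#[CH:3]>>CC(C)(C)[C:6]1=[CH:3][O:1][S:5][C@@H:9]1C1OCCO1`. The step drawn here, read from left to right, is a 1,3-dipolar cycloaddition of a sulfine (a thiocarbonyl oxide) to an alkyne.

The sulfine `C1COC(/[CH:9]=[S+:5]/[O-:1])O1` carries its three reacting atoms in a chain: C9 is doubly bonded to S5, and S5 is singly bonded to O1. As drawn, S5 bears a formal positive charge and O1 a formal negative charge. C9 holds one hydrogen and one substituent, a dioxolane ring attached through its acetal carbon, the carbon that lies between the two ring oxygens. That substituent is a ring of five atoms, two oxygens and three carbons, and it stands unchanged in the product. The alkyne `CC(C)(C)[C:6]#[CH:3]` is terminal: C3 holds a hydrogen, and C6 holds a tert-butyl group, whose central carbon carries three methyl groups. C6 and C3 are joined by a triple bond.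

Two bonds form, both between the partners. C9-C6 joins the carbon of the sulfine to the alkyne carbon that bears the tert-butyl group. O1-C3 joins the oxygen of the sulfine to the alkyne carbon that bears the hydrogen. C9-S5 drops to a single bond. C6-C3 drops to a double bond. O1-S5 is drawn as a single bond on both sides of the arrow. The formal charges on S5 and O1 are absent from the drawn product.

The product `CC(C)(C)[C:6]1=[CH:3][O:1][S:5][C@@H:9]1C1OCCO1` contains a new five-membered ring, which runs through O1, S5, C9, C6 and C3, with its double bond between C6 and C3. The dioxolane ring on C9 and the tert-butyl group on C6 now stand on neighbouring ring atoms. C3 keeps its hydrogen and lies next to O1. C9 is a stereocentre as drawn, bearing a hydrogen, S5, C6 and the acetal carbon.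

At B3LYP-D3(BJ)/def2-SVP in the gas phase: electronic energies, counted from the complex of the two partners; a bond's progress is the share made of its change in Wiberg bond order between the path's two ends. This step's barrier is 21.2 kcal/mol and its reaction energy -58.7 kcal/mol. At the saddle point C9-C6 measures 2.33 Å (bond order 0.33) and O1-C3 measures 2.07 Å (bond order 0.34). There the two forming bonds have come 32% of their way on the mean; in its class, 405 steps computed alike, the median is 30% and eight of ten lie between 28% and 31%: this step lies at the upper edge of that span, within a point of its end. Of these steps the half with a reaction energy of -57.5 kcal/mol or under has its saddle points at a median of 29%, the other half at 30%: within a point of each other: in this class the two halves do not part; this step is of the more downhill half. Beside two other classes computed alike, from the most downhill on, each with its median reaction energy and the median of how far the bonds have come at its saddle points: this step's class, 405 steps: -57.5 kcal/mol, 30%; a cycloreversion of a primary ozonide to a carbonyl oxide and a carbonyl compound, 32 steps: -10.1 kcal/mol, 54%; a [1,5]-sigmatropic hydrogen shift, 508 steps: -3.4 kcal/mol, 49%. A next step of this step's class has 2 points to allow for around the class's median: eight of ten or more of its steps keep within that. Oxidised sulfur needs a larger basis than def2-SVP. On the same geometries the more reliable ωB97M-V/def2-TZVP gives this step a barrier of 29.9 kcal/mol and a reaction energy of -48.2 kcal/mol. At ωB97M-V/def2-TZVP the median reaction energy for this step's class would be about -50 kcal/mol in place of -57.5 kcal/mol.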